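I start with `C[C:5](C[C@@H:2](N)[CH:8]=O)=[O:9]` and read off what sits where. C5 is a ketone carbon. It carries a methyl group, the oxygen O9 and a methylene group. That methylene links C5 to C2. C2 bears the amino group and the aldehyde carbon C8. The aldehyde oxygen stays on C8 throughout.

Now the product, `C[C:5]1([O:9][CH:8]=O)C[CH:2]1N`. C5 and C2 are joined, and with the methylene between them they make a three-membered ring as drawn. O9 now bridges C5 and C8, so the aldehyde group has become a formate ester on C5.

I list the changes. C2-C5 forms. C8-O9 forms. C2-C8 breaks. C5-O9 drops to a single bond. I commit to that list and move on.

At the saddle point the reacting atoms C2, C5, O9 and C8 form a ring of four atoms. The geometries, the saddle point's and those of the minima on both sides, were optimised at B3LYP-D3(BJ)/def2-SVP. The other levels are single points on those geometries.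

What is open? How high is the barrier for this formyl transfer? What does each of the other levels make of it? How uneven are the two ends of the path?

I fix the convention before any energy: what follows is electronic energy at B3LYP-D3(BJ)/def2-SVP in the gas phase wherever nothing else is named, with each barrier counted from the minimum at the reactant end of the path.

Barriers come next, and on the geometries optimised at B3LYP-D3(BJ)/def2-SVP, the saddle point's and those of the minima on both sides, the barrier in electronic energy above the minimum at the reactant end of the path in the gas phase comes to 68.0 kcal/mol at B3LYP-D3(BJ)/def2-SVP, 68.6 kcal/mol at B3LYP/def2-SVP, 71.6 kcal/mol at M06-2X/def2-TZVP and 72.6 kcal/mol at ωB97M-V/def2-TZVP.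

Then the two ends of the path. The geometry's own level returns a reaction energy in electronic energy between the minima at the two ends of the path at B3LYP-D3(BJ)/def2-SVP in the gas phase that comes to 10.8 kcal/mol. The same functional stripped of its correction term has a reaction energy in electronic energy between the minima at the two ends of the path at B3LYP/def2-SVP//B3LYP-D3(BJ)/def2-SVP in the gas phase that comes to 10.1 kcal/mol. Next stands a reaction energy in electronic energy between the minima at the two ends of the path at M06-2X/def2-TZVP//B3LYP-D3(BJ)/def2-SVP in the gas phase that comes to 7.2 kcal/mol. The remaining single point yields a reaction energy in electronic energy between the minima at the two ends of the path at ωB97M-V/def2-TZVP//B3LYP-D3(BJ)/def2-SVP in the gas phase that comes to 10.3 kcal/mol.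

Now the shifts, same order of levels. For the barrier, going from B3LYP-D3(BJ)/def2-SVP to B3LYP/def2-SVP//B3LYP-D3(BJ)/def2-SVP, in electronic energy in the gas phase, moves the barrier, counted from the minimum at the reactant end of the path, by 0.6 kcal/mol, which counts as about the same. Next, going from B3LYP-D3(BJ)/def2-SVP to M06-2X/def2-TZVP//B3LYP-D3(BJ)/def2-SVP, in electronic energy in the gas phase, raises the barrier, counted from the minimum at the reactant end of the path, by 3.6 kcal/mol. Finally, going from B3LYP-D3(BJ)/def2-SVP to ωB97M-V/def2-TZVP//B3LYP-D3(BJ)/def2-SVP, in electronic energy in the gas phase, raises the barrier, counted from the minimum at the reactant end of the path, by 4.5 kcal/mol.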